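The problem as it is set: `C[C:1]1=[CH:8][CH2:9][O:3][CH2:7]1>>C[C:1]#[C:8][CH3:9].[O:3]=[CH2:7]`. How high is the barrier above the reactant, and what kind of transition state is this?

The data set of Grambow, Pattanaik and Green reports no path followed down from this saddle point; it checked that the motion of the imaginary mode fits the bonds that change. The saddle point and the energies at B97-D3/def2-mSVP are the set's: electronic energies with zero-point energy in the gas phase, each side as the set optimised it, the molecules of a side together as one complex. Ours, at B3LYP-D3(BJ)/def2-SVP on the set's geometries, are the bond orders (Wiberg, IAO basis), the IAO charges and any energy named at that level.

I begin with the drawing. The reactant is a five-membered ring holding one oxygen and one double bond. C1 bears a methyl group. C8 bears H8. The products are an alkyne and a carbonyl compound.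

Which bonds change? C1-C7 breaks. C9-O3 breaks. C8-H8 breaks, and C9-H8 forms. C1-C8 becomes a triple bond in the drawing, and O3-C7 rises to a double bond. The reacting atoms form a ring of six atoms at the saddle point. I commit to that and go on.

How high is the climb? The forecaster reasoned that two ring bonds have to stretch while a tightly bound hydrogen is pulled off C8. It thought that the products would lie above the reactant, so the saddle point should lie above the reactant by more than that. The forecaster expected the methyl group to help only slightly.

The calculation gives a barrier above the reactant that comes to 92.0 kcal/mol. On the barrier: the blind forecast of 63.0 kcal/mol for the barrier came out 29.0 kcal/mol too low. Next to it I put a reaction energy that comes to 26.3 kcal/mol. For the back reaction the calculation gives a reverse barrier of 65.7 kcal/mol above the products' complex.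

Now the geometry. The forecaster expected the new bond to hydrogen to be long but engaged. It reasoned that C9-O3 should be stretched beyond a normal single bond, since the oxygen would already be gaining double-bond character toward C7.

The saddle point shows 1.43 Å for C9-H8 and 1.30 Å for C8-H8 and 2.00 Å for C1-C7 and 2.41 Å for C9-O3 at the transition state. On the new bond to hydrogen: the forecast of 1.42 Å for C9-H8 came out 0.01 Å too short, which counts as a hit. On the carbon-oxygen bond: the forecast of 2.05 Å for C9-O3 came out 0.36 Å too short.

How far has each bond come? For the hydrogen's two bonds: C9-H8 has made 46% of its change in bond order, and C8-H8 has made 52% of its change in bond order. For the two ring bonds: C1-C7 has made 59% of its change in bond order, and C9-O3 has made 79% of its change in bond order. At the transition state, C9-H8 is less advanced than C9-O3. The oxygen carries -0.40 e on O3 in the reactant and -0.51 e on O3 at the transition state.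

What kind of transition state? As an overall figure, on average the four forming and breaking bonds stand at 59% of their change in bond order. This is a central transition state.

The answer: a barrier of 92.0 kcal/mol above the reactant at B97-D3/def2-mSVP; a central transition state.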